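What becomes of these two molecules, atom by atom?

Start with the groups at the reacting atoms, as the drawing has them, in this reaction: `C=[C:9]=[O:2].C[Si](C)(C)[CH:4]=[C:6]=O>>C=[C:9]1[O:2][C:6](=O)[C@@H:4]1[Si](C)(C)C`. As drawn, from left to right, this step is a [2+2] cycloaddition of two ketenes to a 4-alkylidene beta-lactone (the diketene type).

One partner on the left is ketene itself: C9 is doubly bonded to O2 on one side and to a methylene end on the other. The other partner is trimethylsilylketene: C4 bears one hydrogen and the trimethylsilyl group, joined through silicon, and is doubly bonded to C6, which is doubly bonded to its own oxygen. On the right stands one molecule built on a four-membered ring. Two bonds form: C4-C9 joins the silyl-bearing carbon to the central carbon of ketene, and C6-O2 joins the central carbon of the silyl partner to the oxygen of ketene. No bond is lost as a whole: C4-C6 drops to a single bond, and C9-O2 drops to a single bond. In the product, C9 carries the methylene end through a double bond outside the ring, C6 is a carbonyl carbon with its oxygen outside the ring, and C4, bearing the hydrogen and the silyl group, is a stereocentre drawn with one defined configuration.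

By reaction energy is meant the difference between the separate, relaxed molecules of the two sides; electronic energies in the gas phase are used throughout; both levels are run on one set of geometries, from B3LYP-D3(BJ)/def2-SVP. At B3LYP-D3(BJ)/def2-SVP this step's reaction energy is -22.6 kcal/mol; at B3LYP-D3(BJ)/def2-TZVP it is -15.6 kcal/mol; that is a shift of +7.0 kcal/mol. Within the class, over 134 counted steps, the shift has a median of +6.4 kcal/mol, eight of ten from +5.9 kcal/mol to +7.2 kcal/mol; this step, not one of those counted, lies inside that span. On a further step of the class, the reaction energy at B3LYP-D3(BJ)/def2-TZVP is estimated as the one at B3LYP-D3(BJ)/def2-SVP plus 6.4 kcal/mol, allowing 0.8 kcal/mol (how far that span reaches from its median); what the margin covers is the shift's spread among the counted steps, not the error of either level. Worked on this step, -22.6 kcal/mol plus 6.4 kcal/mol makes -16.2 kcal/mol; the calculation at B3LYP-D3(BJ)/def2-TZVP has -15.6 kcal/mol, a gap of 0.6 kcal/mol, inside the margin. For steps of this kind the more reliable ωB97M-V/def2-TZVP puts the reaction energy about 7 kcal/mol lower than B3LYP-D3(BJ)/def2-TZVP does, which would make it about -23 kcal/mol for this step.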